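`O=[C:3]1[CH2:1][CH:7]=[C:9](Cl)[C@H:8](c2ccccc2)[O:5]1>>O=[C:3]=[O:5].Cl/[C:9]([CH:7]=[CH2:1])=[CH:8]\c1ccccc1`

`O=[C:3]1[CH2:1][CH:7]=[C:9](C2CC2)[C@H:8](c2ccccc2)[O:5]1>>O=[C:3]=[O:5].c1ccc(/[CH:8]=[C:9](\C2CC2)[CH:7]=[CH2:1])cc1`

Read from left to right, both reactions drawn here are of one class: each is a retro-hetero-Diels-Alder loss of carbon dioxide from a 3,6-dihydro-2-pyranone to a diene.

Same in both, the chloro member and the cyclopropyl member: a six-membered lactone ring with one ring double bond and a phenyl group on a ring carbon. The carbonyl carbon C3 is bonded to the methylene carbon C1, and C1 to C7, which carries one hydrogen and is double-bonded to C9. C9 is bonded to C8, which carries the phenyl group and one hydrogen, and C8 to the ring oxygen O5, which closes back onto C3.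

Two bonds break in each reaction, C1-C3 and C8-O5, and no new bond forms between atoms that were apart. The rest is rebonding along the existing skeleton: C1-C7 rises to a double bond, C9-C8 rises to a double bond, C7-C9 drops to a single bond, and O5-C3 rises to a double bond.

The one change between the members is the group on C9: a chlorine atom in the chloro member, a cyclopropyl ring bonded through one of its carbons in the cyclopropyl member. C9 is in neither breaking bond. It sits directly next to C8, the carbon end of C8-O5, and it is the atom shared by C7-C9 and C9-C8. C7 stands between C9 and C1, the atom that parts from C3.

Each reaction gives carbon dioxide, built from C3, O5 and the carbonyl oxygen, plus an open-chain diene running C1, C7, C9, C8, with a terminal methylene at C1, the phenyl group on C8 and the varied group on C9.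

Both levels use one set of geometries, optimised at B3LYP-D3(BJ)/def2-SVP; electronic energy and the gas phase apply to every barrier here; the two barriers have the same kind of zero: the reactant at its lowest located minimum; a gap is called only where it is larger than 1.0 kcal/mol.

At M06-2X/def2-TZVP one finds a barrier of 43.6 kcal/mol for the chloro member and of 42.1 kcal/mol for the cyclopropyl member: the cyclopropyl member has the lower barrier, by 1.5 kcal/mol.

For the chloro member the barrier at ωB97M-V/def2-TZVP is 42.6 kcal/mol, for the cyclopropyl member it is 41.5 kcal/mol: the cyclopropyl member has the lower barrier, by 1.1 kcal/mol.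

The change from M06-2X/def2-TZVP to ωB97M-V/def2-TZVP moves the chloro member's barrier by -1.0 kcal/mol and the cyclopropyl member's by -0.6 kcal/mol; with its sign, as the cyclopropyl member's barrier less the chloro member's, the gap reads -1.5 kcal/mol and then -1.1 kcal/mol: a move of 0.4 kcal/mol.

For the 387 pairs counted in this class, which 306 reactions make up, the same change of level moves a barrier by 1.5 kcal/mol in the median and a pair's gap by 0.2 kcal/mol, sizes without sign; eight of ten gaps move by 0.4 kcal/mol or less; counted over the 255 pairs whose gap is called at M06-2X/def2-TZVP: the same order at ωB97M-V/def2-TZVP in 243, the other order in none, too close to call in 12; the count takes in this pair too.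

When a further pair of the class is taken up, carry the gap over from M06-2X/def2-TZVP to ωB97M-V/def2-TZVP unchanged and allow 0.4 kcal/mol, which covers eight cases of ten; against a gap's 0.2 kcal/mol, a barrier's own median move is 1.5 kcal/mol: twice as much or more; these numbers are on the change of level alone, not on how true either level is.

This pair's gap moves by 0.4 kcal/mol, within the allowance of 0.4 kcal/mol; the pair's order holds: the cyclopropyl member has the lower barrier at M06-2X/def2-TZVP and at ωB97M-V/def2-TZVP.

How often such an estimate holds was counted on some computed cases of the class; for further cases it may hold less often.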